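How long is the forming bond at the transition state of `C1(C(C)(c2c([c:6]c3c(c4CCCc5c(-c4[nH]3)n[nH]c5C)c2)N1C[CH:9]=[CH2:8])C)=O>>C1(C)(C(N2c3c1cc1c4c(-c5n[nH]c(c5CCC4)C)[nH]c1[c:6]3[CH2:8][CH:9]C2)=O)C`, and what is the barrier?

Begin with the neighbours of the reacting atoms. C6 is a benzene ring carbon with no hydrogen, and the reactant is drawn with the radical there. Its two ring neighbours are the carbon bearing the lactam nitrogen and the carbon bearing the indole nitrogen. That lactam nitrogen carries the allyl group, whose inner carbon C9 is double-bonded to the terminal methylene carbon C8. The new bond C8-C6 forms, and C8-C9 drops to a single bond, leaving the radical on C9 in the product. The drawing shows an attack of an aryl radical on an allyl group that makes a six-membered ring.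

The forecaster reasoned that an aryl radical is very reactive and that attack at the terminal C8 should be easy. The forecaster argued that the ring closure should raise the barrier, because the radical orbital would have trouble reaching the pi orbital at a good angle. It also expected the freezing of the allyl arm's rotations to add a free energy cost. It expected an early transition state with a long forming bond, but it thought the ring constraint should pull that bond slightly shorter.

Now look at the saddle point itself. The computed structure has a C8-C6 separation of 2.33 Å at the transition state and C8-C9 measuring 1.35 Å at the transition state. On that forming bond, the guess of 2.27 Å for C8-C6 ended up 0.06 Å too short. For comparison, the reactant has C8-C9 at 1.32 Å at the path's reactant end. The product has C8-C9 of length 1.49 Å in the path's last minimum and C8-C6 measuring 1.50 Å in the path's last minimum.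

That leaves the energies. The neural network potential OrbMol v2 yielded the structures and energies. Gas-phase free energy (low modes after Grimme, 298 K, 1 atm) is meant, measured from the path's first minimum. The calculation returns a 5.5 kcal/mol barrier. As for the height of this climb, the blind forecast of 9.5 kcal/mol for the barrier ended up 4.0 kcal/mol too high. For the whole step, the computed balance is a -36.9 kcal/mol reaction energy, between the two end minima. A single initial conformer stands behind the barrier. The potential mimics ωB97M-V in def2-TZVPD.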